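Every claim starts from a drawing, atom by atom.

`C=[C:11]1[C:3](=O)[NH:9][CH:2]1C>>[H]/[N:9]=[CH:2]/C.C=[C:11]=[C:3]=O` is the first reaction. Its reactant `C=[C:11]1[C:3](=O)[NH:9][CH:2]1C` is a ring of four atoms, and all four carry labels. C11 is the ring carbon that holds a methylene group outside the ring by a double bond. C3, next to it, is the carbonyl carbon, doubly bonded to an oxygen outside the ring. N9 is the ring nitrogen, bonded to C3 on one side and to C2 on the other, with one hydrogen of its own; C3 and N9 make the molecule a cyclic amide. C2 closes the ring back to C11 and bears one hydrogen and a methyl group. The methylene carbon, the oxygen and the methyl carbon have no label.

`[H]/N=[C:14]([C:1](=O)[CH3:6])\[CH:4]=[N:8]/[H]>>O=[C:1]=[CH2:6].N=[C:14]=[CH:4][NH2:8]` is the second reaction. Its reactant `[H]/N=[C:14]([C:1](=O)[CH3:6])\[CH:4]=[N:8]/[H]` is an open chain with no ring anywhere. C14 is the branching point: it is doubly bonded to an unlabelled nitrogen that bears a hydrogen, and singly bonded to C1 and to C4. C1 is the carbonyl carbon of an acetyl group, C6 the methyl carbon of that group, and H6 one of the three hydrogens on C6. C4 is a carbon with one hydrogen, doubly bonded to N8, and N8 bears one hydrogen. The molecule has two carbon-nitrogen double bonds next to each other and a ketone beside them.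

Now the changes, bond by bond. In the cyclic amide C2-C11 breaks and N9-C3 breaks; these two bonds have no atom in common. Of the other two ring bonds, C3-C11 rises to a double bond and C2-N9 rises to a double bond. What comes out is `[H]/[N:9]=[CH:2]/C`, an imine in which N9 keeps its hydrogen and C2 keeps its hydrogen and its methyl group, and `C=[C:11]=[C:3]=O`, a chain of three carbons and one oxygen joined by three double bonds in a row. At the saddle point the reacting atoms form a ring of four.

In the open chain N8-H6 forms, C6-H6 breaks and C1-C14 breaks. C6-C1 rises to a double bond, C14-C4 rises to a double bond, and C4-N8 drops to a single bond. H6 leaves the methyl carbon and ends on the nitrogen at the other end of the chain, while the acetyl group parts from C14. The products are `O=[C:1]=[CH2:6]`, made of C6, C1 and the carbonyl oxygen, and `N=[C:14]=[CH:4][NH2:8]`, in which the unlabelled nitrogen, C14 and C4 are joined by two double bonds in a row and N8 has become an amino group with two hydrogens. At the saddle point the reacting atoms H6, C6, C1, C14, C4 and N8 form a ring of six.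

Set side by side, the drawings share several things. Each reactant holds a carbonyl group, a nitrogen bearing hydrogen, and a methyl group. Each gives one fragment in which the carbonyl carbon has a new double bond to carbon, and one fragment that keeps all the nitrogen. The differences are as plain. One reactant is cyclic and the other is a chain; one has a single nitrogen and the other two; two bonds break in each, but a new bond forms only in the second reaction; the ring of reacting atoms has four members in the first reaction and six in the second.

On the point of hydrogen and of the number of molecules, in the second reaction a hydrogen is among the atoms whose bonds form or break, in the first reaction none is; both start from one molecule and end as more than one.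

All barriers here stand at ωB97M-V/def2-TZVP on geometries from B3LYP-D3(BJ)/def2-SVP in the gas phase; each barrier is counted from the minimum at the reactant end of the path. Temperature 298.15 K; zero-point and thermal terms from a frequency calculation at B3LYP-D3(BJ)/def2-SVP. The first reaction's barrier in kcal/mol: electronic energy 75.5; with zero-point energy 72.3; enthalpy 72.7; free energy (harmonic, 1 atm) 71.5; free energy (low modes after Grimme, 1 M) 71.7. The barrier of the second reaction, kind by kind, in kcal/mol: 79.1 (electronic energy), 73.4 (with zero-point energy), 73.5 (enthalpy), 73.5 (free energy, harmonic, 1 atm), 73.4 (free energy, low modes after Grimme, 1 M). From 1 atm to 1 M neither free-energy barrier moves: in each reaction one species becomes one saddle point. What is left of the last step once the standard state is set aside, +0.2 in the first reaction and -0.1 kcal/mol in the second, is the low modes' treatment after Grimme.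

With the cyclic amide set beside the acetyl chain, in electronic energy the second reaction's barrier is the higher by 3.6 kcal/mol, in free energy (low modes after Grimme, 1 M) by 1.7 kcal/mol: the gap has shrunk by 1.9 kcal/mol. For the cyclic amide and its two fragments, the first reaction's zero-point step, -3.2 kcal/mol, lies between the first and the last tenth of the 2,894 reactions from one molecule with no hydrogen among the atoms whose bonds form or break, whose changing bonds close a ring of four: median -1.9, first and last tenth -3.3 and -0.8 kcal/mol. Turning to the acetyl chain with its travelling hydrogen, -5.7 kcal/mol is the second reaction's zero-point step; the 624 reactions from one molecule, where a hydrogen goes from carbon to nitrogen, have a median of -3.9, with the first tenth at -4.9 and the last at -3.1 kcal/mol: it lies below the first. Ring and chain side by side, adding zero-point energy moves the second reaction's barrier by -5.7 and the first reaction's by -3.2 kcal/mol: the second reaction's step is the lower by 2.5 kcal/mol. Counted off the drawing, the cyclic amide has two bonds to hydrogen on its methylene group, one on N9, one on C2 and three on its methyl group, seven by count. In the chain there is one on each nitrogen, one on C4 and three on C6, six by count. Beside the two counts, above 2,500 cm-1 the first reaction has seven modes in the reactant and seven at the saddle point, the second six and five; in both the first count equals the number of bonds to hydrogen atoms. Of the bonds to hydrogen only C6-H6 breaks, in the chain. Of the two zero-point steps the modes above 2,500 cm-1 give -0.2 in the first reaction and -4.3 kcal/mol in the second, 4.1 kcal/mol apart, the lower in the second reaction; all other modes together give -3.0 in the first and -1.4 kcal/mol in the second. The zero-point step is the lower where a hydrogen is among the atoms whose bonds form or break, as in 78 of 100 pairs of this kind. The modes above 2,500 cm-1 are the stretches of the bonds to hydrogen; in the second reaction the hydrogen whose bond breaks has no such stretch at the saddle point, and that stretch's zero-point energy comes off the barrier.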